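A: In `O=[C:3]([CH:7]=[N+:4]=[N-:5])[CH2:2]c1cccnc1>>[N:5]#[N:4].O=[C:3]=[CH:7][CH2:2]c1cccnc1` three bonds are made or broken: C2-C7 forms, C2-C3 breaks and C7-N4 breaks.

B: And the bonds that stay in place?

A: Two of them change order. C3-C7 rises to a double bond and N4-N5 rises to a triple bond.

B: Take me through the reactant, atom by atom. What is bonded to C3?

A: C3 is a carbonyl carbon with three neighbours: its oxygen, C2 and C7. C7 carries one hydrogen and the diazo group. In that group N4 is the central nitrogen with the positive formal charge, and N5 is the terminal nitrogen with the negative one.

B: And C2?

A: C2 is a methylene carbon. It carries a six-membered pyridine ring, attached through a ring carbon meta to the ring nitrogen.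

B: Then which group changes its place?

A: The methylene group, ring and all, passes from C3 to the neighbouring carbon C7. C7 exchanges N4 for C2 as a neighbour and keeps its hydrogen and C3.

B: What is left around C3?

A: Two neighbours, the oxygen and C7, each joined by a double bond. That carbon is the centre of the ketene `O=[C:3]=[CH:7][CH2:2]c1cccnc1`, where C7 carries the hydrogen and C2.

B: And the two nitrogens?

A: N4 and N5 depart as dinitrogen, `N#N`. One molecule goes in and two come out, and neither product is drawn with a formal charge.

B: Does the pyridine ring take part in any of this?

A: None of its bonds stands among those that change. It stays on C2 throughout.

B: All five bond changes belong to this one step. How high is its barrier?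

A: No structure was relaxed in a solvent: each number there rests on single points at the gas-phase geometries and is set against the gas phase; energies are electronic, at B3LYP-D3(BJ)/def2-SVP, the barrier counted from the minimum at the reactant end of the path; 0.5 kcal/mol or less counts as about the same.

B: The calculation gives this step a barrier of 43.4 kcal/mol in the gas phase.

A: In acetonitrile the conductor-like model lowers the barrier by 0.3 kcal/mol and SMD raises it by 0.3 kcal/mol: both count as about the same as in the gas phase.

B: In toluene the conductor-like model lowers the barrier by 0.2 kcal/mol and SMD raises it by 0.9 kcal/mol: the first counts as about the same as in the gas phase.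

A: In the conductor-like model the barrier comes out about the same in acetonitrile and in toluene: 0.1 kcal/mol apart.

B: Charges are IAO charges.

A: The labelled atoms are the methylene carbon C2, the carbonyl carbon C3, the diazo carbon C7 and the nitrogens N4 and N5, and at them C2-C7 forms, C2-C3 breaks, C7-N4 breaks, C3-C7 rises to a double bond and N4-N5 rises to a triple bond.

B: Signs aside, the labelled atoms bear 0.33 e less charge at the transition state than at the reactant end of the path.

A: Of every 100 of the 7,221 steps computed alike whose labelled atoms bear over 0.10 e less charge, signs aside, at the transition state, acetonitrile in the conductor-like model lowers the barrier in 31, leaves it about the same in 37 and raises it in 32: this step is one of the 37 with about the same barrier; in SMD acetonitrile leaves this step's barrier about the same. This step's gas-phase barrier is better taken from ωB97M-V/def2-TZVP, which on the same geometries gives 33.8 kcal/mol.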